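`C[S:8][O:9][C@H:5](C(F)(F)C(F)(F)F)[C:4]#[CH:6]`

A: S8 carries a methyl group and is bonded to O9. O9 sits on C5, which also bears a perfluoroethyl group and the inner alkyne carbon C4, and C6 is the terminal alkyne carbon. The step as drawn is `C[S:8][O:9][C@H:5](C(F)(F)C(F)(F)F)[C:4]#[CH:6]>>C[S@@:8]([CH:6]=[C:4]=[CH:5]C(F)(F)C(F)(F)F)=[O:9]`.

B: What changes?

A: C6-S8 forms and C5-O9 breaks. At the transition state the reacting atoms form a ring of five atoms. As drawn, from left to right, this step is a [2,3]-sigmatropic rearrangement of a propargylic sulfenate to an allenyl sulfoxide.

B: What would one expect from the structures alone?

A: The forecaster reasoned that the perfluoroethyl group would strengthen the carbon-oxygen bond that has to break. It reasoned that the same group would penalise any partial positive character at C5. The forecaster expected a barrier slightly raised by the fluorinated substituent.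

B: And the energy balance of the whole step?

A: The forecaster reasoned that a weak sulfur-oxygen single bond would become a strong sulfur-oxygen double bond. It expected the change from alkyne to allene to pay back part of that gain. The step should still run clearly downhill.

B: Then to the calculation.

A: Here the level is ωB97M-V/def2-TZVP//B3LYP-D3(BJ)/def2-SVP in the gas phase, energies are told in electronic energy and a barrier is measured from the reactant at its lowest located minimum, save where something else is named. The calculation gives a 20.2 kcal/mol barrier above the reactant at its lowest located minimum, in electronic energy at ωB97M-V/def2-TZVP//B3LYP-D3(BJ)/def2-SVP in the gas phase. The blind forecast of 24.0 kcal/mol for the barrier in electronic energy above the reactant at its lowest located minimum at ωB97M-V/def2-TZVP//B3LYP-D3(BJ)/def2-SVP in the gas phase came out 3.8 kcal/mol too high.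

B: Start from that bare electronic energy. What does the zero-point term do?

A: Going from electronic energy to electronic energy with zero-point energy at B3LYP-D3(BJ)/def2-SVP in the gas phase lowers the barrier, counted from the reactant at its lowest located minimum, by 1.2 kcal/mol. On the final energies this appears as a 19.0 kcal/mol barrier above the reactant at its lowest located minimum, in electronic energy with zero-point energy at ωB97M-V/def2-TZVP//B3LYP-D3(BJ)/def2-SVP in the gas phase.

B: And the enthalpy?

A: The enthalpy of activation is the enthalpy of the saddle point minus that of the reactant: electronic energy plus zero-point and thermal terms. Going from electronic energy to enthalpy at B3LYP-D3(BJ)/def2-SVP in the gas phase lowers the barrier, counted from the reactant at its lowest located minimum, by 1.6 kcal/mol. The step then shows an 18.6 kcal/mol barrier above the reactant at its lowest located minimum, in enthalpy at ωB97M-V/def2-TZVP//B3LYP-D3(BJ)/def2-SVP in the gas phase.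

B: Free energy?

A: Going from electronic energy to free energy (harmonic, 1 atm) at B3LYP-D3(BJ)/def2-SVP in the gas phase moves the barrier, counted from the reactant at its lowest located minimum, by 0.8 kcal/mol: the two values count as about the same. The step has a 19.4 kcal/mol barrier above the reactant at its lowest located minimum, in free energy (harmonic, 1 atm) at ωB97M-V/def2-TZVP//B3LYP-D3(BJ)/def2-SVP in the gas phase.

B: The low modes?

A: Going from electronic energy to free energy (low modes after Grimme, 1 atm) at B3LYP-D3(BJ)/def2-SVP in the gas phase moves the barrier, counted from the reactant at its lowest located minimum, by 0.9 kcal/mol: the two values count as about the same. Their treatment yields a 19.3 kcal/mol barrier above the reactant at its lowest located minimum, in free energy (low modes after Grimme, 1 atm) at ωB97M-V/def2-TZVP//B3LYP-D3(BJ)/def2-SVP in the gas phase.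

B: And the standard state?

A: The harmonic treatment offers a 19.4 kcal/mol barrier above the reactant at its lowest located minimum, in free energy (harmonic, 1 M) at ωB97M-V/def2-TZVP//B3LYP-D3(BJ)/def2-SVP in the gas phase. The low-mode treatment offers a 19.3 kcal/mol barrier above the reactant at its lowest located minimum, in free energy (low modes after Grimme, 1 M) at ωB97M-V/def2-TZVP//B3LYP-D3(BJ)/def2-SVP in the gas phase.

B: From where else can the count start?

A: The end of the path offers a starting point of its own, with a 20.2 kcal/mol barrier above the minimum at the reactant end of the path, in electronic energy at ωB97M-V/def2-TZVP//B3LYP-D3(BJ)/def2-SVP in the gas phase.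

B: Where does the step lead?

A: The path ends with a reaction energy that comes to -6.5 kcal/mol between the minima at the two ends of the path, in electronic energy at ωB97M-V/def2-TZVP//B3LYP-D3(BJ)/def2-SVP in the gas phase. The separate minima give a reaction energy that comes to -6.5 kcal/mol between the reactant and the product, each at its lowest located minimum, in electronic energy at ωB97M-V/def2-TZVP//B3LYP-D3(BJ)/def2-SVP in the gas phase. The geometry level gives a reaction energy that comes to 3.5 kcal/mol between the minima at the two ends of the path, in electronic energy at B3LYP-D3(BJ)/def2-SVP in the gas phase. The blind forecast of -13.0 kcal/mol for the reaction energy in electronic energy between the reactant and the product, each at its lowest located minimum at ωB97M-V/def2-TZVP//B3LYP-D3(BJ)/def2-SVP in the gas phase came out 6.5 kcal/mol too low.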